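`CCC[C:2]1=[C:4](OC)[CH2:9][S:6](=O)(=O)[CH2:1]1`

Bonds that change in this step: C9-S6, C1-S6, C9-C4, C2-C1 and C4-C2, in `CCC[C:2]1=[C:4](OC)[CH2:9][S:6](=O)(=O)[CH2:1]1>>CCC[C:2]([C:4](OC)=[CH2:9])=[CH2:1].O=[S:6]=O`. As drawn, from left to right, this step is a cheletropic loss of sulfur dioxide from a 3-sulfolene to a diene.

The reactant `CCC[C:2]1=[C:4](OC)[CH2:9][S:6](=O)(=O)[CH2:1]1` is a five-membered ring of four carbons and one sulfur. Going round it, the atoms run S6, C1, C2, C4, C9 and back to S6. C1 and C9 are methylene carbons, each with two hydrogens, and each is bonded to S6 on one side and to a ring carbon on the other. S6 also carries two oxygens, drawn with double bonds, and both stay on it through the step. The one double bond in the ring lies between C2 and C4. C2 bears a straight propyl chain and C4 bears a methoxy group, attached through its oxygen. The two ends of the ring double bond therefore carry different groups, while the two methylene carbons carry none.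

Two bonds break, C9-S6 and C1-S6, and these are the only links between the sulfur and the carbon skeleton. No pair of atoms that starts out unbonded ends up bonded, and no hydrogen changes its place. C9-C4 rises to a double bond, C2-C1 rises to a double bond, and C4-C2 drops to a single bond. The ring is gone: S6 leaves with its two oxygens as `O=S=O`, and the carbons remain as the open chain `[CH2:1]=[C:2](CCC)[C:4](=[CH2:9])OC`, with new methylene ends at C1 and C9.

Both barriers are electronic energies in the gas phase, counted from the reactant at its lowest located minimum, on geometries from B3LYP-D3(BJ)/def2-SVP. The barrier of this step: 17.6 kcal/mol at B3LYP-D3(BJ)/def2-SVP; 22.4 kcal/mol at B3LYP-D3(BJ)/def2-TZVP; the move, +4.8 kcal/mol. That move has a median of +5.2 kcal/mol in its class (477 steps computed alike) and runs from +3.7 kcal/mol to +6.3 kcal/mol in eight of ten: this step lies inside that span. The barrier at B3LYP-D3(BJ)/def2-SVP with the class's median added came within 1.5 kcal/mol of the barrier at B3LYP-D3(BJ)/def2-TZVP in eight of ten or more of these steps: allow for as much on a next step of the class. This step's own sum, 22.8 kcal/mol, misses its barrier at B3LYP-D3(BJ)/def2-TZVP by 0.4 kcal/mol: within the allowance. This step's barrier is better taken from ωB97M-V/def2-TZVP, which on the same geometries gives 30.8 kcal/mol.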